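Three bonds have to change in `FC(F)C[C:1]#[CH:4].C[S:7][OH:3]>>C[S@@:7](/[CH:4]=[CH:1]/CC(F)F)=[O:3]`: C1-H3 forms, C4-S7 forms, and O3-H3 breaks. As drawn, from left to right, this step is a syn addition of a sulfenic acid to an alkyne over five centres, giving the vinyl sulfoxide.

Now read the partners, one at a time. In `[CH:4]#[C:1]CC(F)F`, C4 is the terminal carbon of the alkyne and carries its own hydrogen, while C1 is bonded to the chain that ends in the two fluorines. In `C[S:7][OH:3]`, S7 is bonded to a methyl group and to O3, and O3 is bonded to H3. What must each atom do? H3 has to leave O3 and end up on C1, and S7 has to take C4 as a new partner. The product `C[S@:7](=[O:3])/[CH:4]=[CH:1]/CC(F)F` shows the result: S7 is bonded to the methyl group, O3 and C4, and C1 carries the former H3 and the chain.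

That leaves you with some open questions. How high is the saddle point between these two ends? When you say "the barrier", where does your count begin? Does the number stay put when the method changes? And where does the step lead?

Before any number, you need a convention: unless something else is named, barriers are counted from the separated molecules and given in electronic energy, in the gas phase, at ωB97M-V/def2-TZVP//B3LYP-D3(BJ)/def2-SVP. On that footing, the calculation arrives at a barrier of 14.6 kcal/mol at ωB97M-V/def2-TZVP//B3LYP-D3(BJ)/def2-SVP in the gas phase, in electronic energy, above the separated molecules.

Is that the only honest way to quote it? Look at the starting point. The two partners also form a complex, and this complex is the minimum at the reactant end of the path. Put your zero there, and the same saddle point carries a barrier of 20.9 kcal/mol at ωB97M-V/def2-TZVP//B3LYP-D3(BJ)/def2-SVP in the gas phase, in electronic energy, above the complex of the two partners. Both numbers are correct, and each answers its own question. How far apart do the two zeros lie? Counted from the complex of the two partners the barrier in electronic energy at B3LYP-D3(BJ)/def2-SVP in the gas phase is 10.6 kcal/mol higher than counted from the separated molecules. The depth of the complex is no sharp number here: in a double-zeta basis close partners borrow each other's basis functions, and that lowers both the complex and the transition state by a few kcal/mol against the separated molecules.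

Now turn to the method. You keep every structure as it is and recompute only the energies. What do you get? Keeping the structures of the saddle point and of the minima on both sides as B3LYP-D3(BJ)/def2-SVP gave them, the barrier in electronic energy above the separated molecules in the gas phase is 9.0 kcal/mol at B3LYP-D3(BJ)/def2-SVP, 10.7 kcal/mol at B3LYP-D3(BJ)/def2-TZVP, 15.1 kcal/mol at M06-2X/def2-TZVP, 6.3 kcal/mol at PBE0-D3(BJ)/def2-SVP and 14.6 kcal/mol at ωB97M-V/def2-TZVP.

Each of these can also be read as a shift against the method that made the geometries. Take the same functional with the new basis set: in electronic energy in the gas phase, the change from B3LYP-D3(BJ)/def2-SVP to B3LYP-D3(BJ)/def2-TZVP//B3LYP-D3(BJ)/def2-SVP raises the barrier, counted from the separated molecules, by 1.7 kcal/mol. Next, take another functional: in electronic energy in the gas phase, the change from B3LYP-D3(BJ)/def2-SVP to M06-2X/def2-TZVP//B3LYP-D3(BJ)/def2-SVP raises the barrier, counted from the separated molecules, by 6.1 kcal/mol. One more comparison remains: in electronic energy in the gas phase, the change from B3LYP-D3(BJ)/def2-SVP to PBE0-D3(BJ)/def2-SVP//B3LYP-D3(BJ)/def2-SVP lowers the barrier, counted from the separated molecules, by 2.7 kcal/mol.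

So where does the step lead? The step has a reaction energy of -15.1 kcal/mol at B3LYP-D3(BJ)/def2-SVP in the gas phase, in electronic energy, between the minima at the two ends of the path. It also has a reaction energy of -24.6 kcal/mol at ωB97M-V/def2-TZVP//B3LYP-D3(BJ)/def2-SVP in the gas phase, in electronic energy, between the minima at the two ends of the path.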